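`C1CO[B:4]([CH2:8][CH:6]=[CH2:3])O1.C[CH:5]=[O:9]`

Where along its path does the saddle point of this step lie, and how does that place it among steps of its own kind?

Let us begin with the atoms that react, as they are drawn, and with what each of them carries. The boron atom B4 sits in a five-membered ring made of B4, two oxygen atoms and two methylene carbons. Those two ring oxygens are bonded to B4, and its third neighbour is C8, a methylene carbon outside the ring. C8 is joined to C6, a carbon with one hydrogen, and C6 is joined by a double bond to C3, a methylene end. One partner, `C=CCB1OCCO1`, therefore carries a chain of three carbons on boron, with the double bond between the second and third carbons counted from boron. The other partner, `C[CH:5]=[O:9]`, has C5 as its carbonyl carbon. C5 bears a methyl group and a hydrogen and is joined by a double bond to O9, which carries nothing else.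

The step as drawn is `C1CO[B:4]([CH2:8][CH:6]=[CH2:3])O1.C[CH:5]=[O:9]>>C[C@H:5]([CH2:3][CH:6]=[CH2:8])[O:9][B:4]1OCCO1`.

As drawn, from left to right, this step is an allylboration of an aldehyde.

Now read across the arrow. C3-C5 forms, joining the methylene end of the chain to the carbonyl carbon. B4-O9 forms, joining boron to the carbonyl oxygen. C8-B4 breaks, so the chain comes away from boron at the carbon that held it. Three further bonds change with these: C6-C8 rises to a double bond, C3-C6 drops to a single bond, and O9-C5 drops to a single bond. The double bond of the chain has therefore moved along by one position, and C8 is now the methylene end.

The product is `[CH2:8]=[CH:6][CH2:3][C@@H:5](C)[O:9][B:4]1OCCO1`. C5 now carries four different groups: the methyl group, its hydrogen, O9 and the chain through C3. O9 links C5 to B4, and B4 still has its two ring oxygens, so boron has exchanged a carbon neighbour for an oxygen neighbour.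

All of this happens in the same step. At the saddle point the reacting atoms form a ring of six atoms, a chair, running through C3, C5, O9, B4, C8 and C6. Three bonds of that ring are the ones to measure: C3-C5, B4-O9 and C8-B4.

How far a bond has come means the share that it has made of its change in Wiberg bond order between the path's two ends; energies are electronic, at B3LYP-D3(BJ)/def2-SVP, in the gas phase, counted from the complex of the two partners. This step's barrier is 10.2 kcal/mol and its reaction energy -32.2 kcal/mol. The saddle point in numbers: C3-C5 2.29 Å (bond order 0.29), B4-O9 1.56 Å (bond order 0.68) and C8-B4 1.71 Å (bond order 0.70). On the mean the three forming and breaking bonds have come 38% of their way at the saddle point; the 67 steps of its class computed alike show a median of 38%, eight of ten between 29% and 45%: this step lies inside that span. Up to a reaction energy of -36.4 kcal/mol, their median, these steps make up the more downhill half, with saddle points at a median of 34%; the other half at 43%: in this class the bonds have come less far at the saddle points of the more downhill steps; this step is of the less downhill half. Three classes computed alike, in the order of their median reaction energies, each with that median and with the median of how far the bonds have come at its saddle points: this step's class, 67 steps: -36.4 kcal/mol, 38%; a Wolff rearrangement, 90 steps: -23.2 kcal/mol, 40%; a 1,5-electrocyclisation of a vinyldiazo compound to a 3H-pyrazole, 58 steps: -2.4 kcal/mol, 41%. At the more reliable ωB97M-V/def2-TZVP the median reaction energy for the Wolff rearrangement would be about -33 kcal/mol in place of -23.2 kcal/mol. At ωB97M-V/def2-TZVP the median reaction energy for the 1,5-electrocyclisation of a vinyldiazo compound to a 3H-pyrazole would be about -9 kcal/mol in place of -2.4 kcal/mol.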